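Notes to self on `C[CH:5]1[O:8][C:7](=O)[NH:9]1>>[H]/[N:9]=[CH:5]\C.O=[C:7]=[O:8]`. Reading the reactant `C[CH:5]1[O:8][C:7](=O)[NH:9]1` as drawn: a four-membered ring made of C5, O8, C7 and N9. C5 carries a methyl group and one hydrogen, and it sits between the ring oxygen O8 and the ring nitrogen N9. C7 carries the exocyclic carbonyl oxygen and also sits between O8 and N9. N9 has one hydrogen. On the product side there are two molecules, the imine `[H]/[N:9]=[CH:5]\C` and carbon dioxide `O=[C:7]=[O:8]`. So two ring bonds go: N9-C7 breaks and C5-O8 breaks. The other two ring bonds stay, and C7-O8 rises to a double bond while C5-N9 rises to a double bond.

What would one say from the drawing alone? The forecaster reasoned that stretching C5-O8 would put positive charge on C5, where the neighbouring nitrogen lone pair and the methyl group should steady it. It reasoned that the matching negative charge would be spread over the two oxygens on C7. The forecaster thought that stretching N9-C7 instead would leave an anion on nitrogen beside an acylium-like carbon, a poorer split of charge. It therefore expected C5-O8 to be the more advanced of the two at the saddle point, with N9-C7 expected to be lengthened only somewhat beyond its amide-like value. For the barrier, the forecaster argued that the small ring, the stable carbon dioxide and the nitrogen next to C5 should help. It expected the gas phase to give no support to charge separation.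

The RGD1 data set gives the saddle point and the energies: electronic energies at B3LYP-D3/TZVP in the gas phase, each side as the set optimised it, each molecule on its own. Ours, on the set's geometries, are the bond orders (Wiberg, IAO basis) and the IAO charges, at B3LYP-D3(BJ)/def2-SVP. The set assigned the saddle point to this reaction with a trained classifier, and it reports no path followed from it at a DFT level.

How long are the two breaking bonds in the four-atom ring of reacting atoms? The optimised saddle point shows lengths of 1.55 Å for N9-C7 and 2.07 Å for C5-O8 at the transition state. For the nitrogen-side bond, the forecast of 1.55 Å for N9-C7 came out exactly right, which counts as a hit. The forecast of 2.10 Å for C5-O8 came out 0.03 Å too long, which counts as a hit. The bond orders say how much of each bond is left: the bond order of C5-O8 at the transition state, 0.33, is smaller than that of N9-C7, 0.77. As shares of the whole change, N9-C7 stands at 31% of its change in bond order at the transition state, and C5-O8 stands at 64% of its change in bond order. On which of the two has come further, the blind forecast that C5-O8 would be further along than N9-C7 at the transition state holds: C5-O8 is further along than N9-C7 at the transition state. The two bonds that stay have a C7-O8 bond order of 1.36 at the transition state and a C5-N9 bond order of 1.37. Where does that place the saddle point between the two sides? On average the two breaking bonds stand at 47% of their change in bond order, and the transition state is central.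

Now the energies. The climb comes out as a 27.2 kcal/mol barrier above the reactant. Set against that number, the blind forecast of 32.0 kcal/mol for the barrier came out 4.8 kcal/mol too high. Comparing the two sides, the calculation finds a -13.4 kcal/mol reaction energy. The way back, from imine plus carbon dioxide, has a reverse barrier of 40.5 kcal/mol above the separate products.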